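`C/[N:3]=[C:2](\c1ccc(C#N)cc1)[O:5][c:8]1ccccc1>>C[N:3]([C:2](c1ccc(C#N)cc1)=[O:5])[c:8]1ccccc1`

`C/[N:3]=[C:2](\c1ccccc1)[O:5][c:8]1ccccc1>>C[N:3]([C:2](c1ccccc1)=[O:5])[c:8]1ccccc1`

The two reactions drawn here belong to one class: read from left to right, each is a Chapman rearrangement.

The single change between the two structures is a cyano group on the aromatic ring attached to C2: the 4-cyanophenyl member carries it, and the phenyl member has a hydrogen atom in its place. Each reactant is an imidate. C2 is bonded to O5 by a single bond and to N3 by a double bond. N3 bears a methyl group, and O5 bears an unsubstituted phenyl ring through its ring carbon C8. In both reactions C8-N3 forms and C8-O5 breaks, which passes the phenyl ring from oxygen to nitrogen. In the same step C2-N3 drops to a single bond and O5-C2 rises to a double bond. The ring that differs sits on C2, the atom next to N3 and O5, each of which makes or gives up a bond to C8. The cyano group lies further off, on the ring carbon para to the one attached to C2. The product of each member is a tertiary amide: C2 is now a carbonyl carbon, and N3 carries the methyl group, the phenyl ring and C2. The para position of the ring on C2 holds the cyano group in the product of the 4-cyanophenyl member and hydrogen in the product of the phenyl member.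

The barriers are given in electronic energy, in the gas phase; at 1.0 kcal/mol or less a gap counts as too close to call; no structure is optimised anew for either level: the geometries are those of B3LYP-D3(BJ)/def2-SVP; the two barriers have the same kind of zero: the reactant at its lowest located minimum.

For the 4-cyanophenyl member the barrier at B3LYP-D3(BJ)/def2-SVP is 40.5 kcal/mol, for the phenyl member it is 39.3 kcal/mol; between the two lies a gap of 1.2 kcal/mol, the phenyl member being the lower.

At ωB97M-V/def2-TZVP, the 4-cyanophenyl member has a barrier of 41.5 kcal/mol and the phenyl member one of 40.2 kcal/mol: the phenyl member has the lower barrier, by 1.3 kcal/mol.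

Between B3LYP-D3(BJ)/def2-SVP and ωB97M-V/def2-TZVP the two barriers move by +1.0 kcal/mol (the 4-cyanophenyl member) and +0.9 kcal/mol (the phenyl member); with its sign, as the phenyl member's barrier less the 4-cyanophenyl member's, the gap reads -1.2 kcal/mol and then -1.3 kcal/mol: a move of 0.1 kcal/mol.

Taking the counted pairs of the class together, 178 pairs of 132 reactions, 0.5 kcal/mol is the median size of a barrier's move and 0.5 kcal/mol that of a gap's; eight of ten gaps move by 1.0 kcal/mol or less; where the gap is called at B3LYP-D3(BJ)/def2-SVP, in 99 pairs, the order holds at ωB97M-V/def2-TZVP in 79, turns in none and is too close to call in 20; this pair is one of those counted.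

Where a further pair of the class comes in, carry the gap over from B3LYP-D3(BJ)/def2-SVP to ωB97M-V/def2-TZVP unchanged and allow 1.0 kcal/mol, which covers eight cases of ten; a single barrier moves no further here than a gap: 0.5 kcal/mol in the median against 0.5 kcal/mol; how true either level is lies outside these numbers.

For this pair the gap's move is 0.1 kcal/mol: within the 1.0 kcal/mol that covers eight cases of ten; the pair's order holds: the phenyl member has the lower barrier at B3LYP-D3(BJ)/def2-SVP and at ωB97M-V/def2-TZVP.

How often such an estimate holds was counted on some computed cases of the class; for further cases it may hold less often.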